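Let us start with what stands on the board. The dipole of the cyano member is `C[C:4](C#N)=[N+:9]=[N-:6]`, and its partner is acetylene, `[CH:3]#[CH:1]`. C4 carries a methyl group and the cyano group, and it is joined to N9, which in turn is joined to the terminal N6. In the phenyl member, `C[C:4](c1ccccc1)=[N+:9]=[N-:6]`, a phenyl ring takes the place of the cyano group and nothing else is touched. The varied group sits directly on a reacting atom. C4-C3 forms and N6-C1 forms, and the five reacting atoms close into the ring of `C[C@@:4]1(C#N)[CH:3]=[CH:1][N:6]=[N:9]1` or `C[C@@:4]1(c2ccccc2)[CH:3]=[CH:1][N:6]=[N:9]1`, with C4 now bearing four carbon or nitrogen neighbours.

What would one say from the drawings alone? The forecaster reasoned that the dipole gives electrons from its carbon end to the plain alkyne. It reasoned that a cyano group would pull the occupied orbital down and would tie the unbent dipole into conjugation. The forecaster thought this should leave a poorer giver of electrons that would resist bending. The phenyl ring, in the forecaster's view, would push that orbital up and should keep part of its conjugation on the way. The forecaster expected the size of the ring to count against the phenyl member only slightly with so small a partner. It therefore expected the phenyl member to come to the lower barrier, by a moderate margin.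

Before any energy goes on the board, the convention: what follows is electronic energy at ωB97M-V/def2-TZVP on geometries from B3LYP-D3(BJ)/def2-SVP in the gas phase wherever nothing else is named, with each barrier counted from the separated molecules. On which member sits where, the blind forecast that the phenyl member would have the lower barrier holds: the barrier in electronic energy above the separated molecules at ωB97M-V/def2-TZVP//B3LYP-D3(BJ)/def2-SVP in the gas phase for the cyano member, 16.2 kcal/mol, is higher than that for the phenyl member, 14.5 kcal/mol. As to the width of the gap, the blind forecast of 3.0 kcal/mol for the gap by which the phenyl member would lie below the other, both barriers taken in electronic energy above the separated molecules at ωB97M-V/def2-TZVP//B3LYP-D3(BJ)/def2-SVP in the gas phase, came out 1.3 kcal/mol too large, which counts as a hit. Written as one difference, the barrier in electronic energy above the separated molecules at ωB97M-V/def2-TZVP//B3LYP-D3(BJ)/def2-SVP in the gas phase of the cyano member lies 1.7 kcal/mol above that of the phenyl member. On the geometry's own footing, the barrier in electronic energy above the separated molecules at B3LYP-D3(BJ)/def2-SVP in the gas phase for the cyano member, 13.1 kcal/mol, is higher than that for the phenyl member, 11.6 kcal/mol.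

Now we look at the two saddle points, each a ring of five reacting atoms. A word on terms: by bond order is meant the Wiberg bond order in the IAO basis, by charge the IAO charge, at B3LYP-D3(BJ)/def2-SVP. For the place along the path, the transition state is early in both members. Going through the list of descriptors, we find that the two members are about the same in the mean share of their change in bond order that the two forming bonds have made, the charge on C3, the charge on C1 and the synchronicity, all at the transition state. The end of the step comes next: the reaction energy in electronic energy between the separate, relaxed molecules of the two sides at ωB97M-V/def2-TZVP//B3LYP-D3(BJ)/def2-SVP in the gas phase for the phenyl member, -53.5 kcal/mol, and that for the cyano member, -52.7 kcal/mol, are about the same.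

That leaves the two ends of the dipole. At the carbon that carries the varied group, the charge on C4 at the transition state of the phenyl member, 0.04 e, is more positive than that at the transition state of the cyano member, 0.00 e. At the terminal nitrogen, the charge on N6 at the transition state of the phenyl member, -0.09 e, is more negative than that at the transition state of the cyano member, -0.05 e. Which of these charges goes with the barrier in this pair?

In this pair the lower barrier in electronic energy above the separated molecules at ωB97M-V/def2-TZVP//B3LYP-D3(BJ)/def2-SVP in the gas phase goes with the more negative charge on N6 at the transition state.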